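The step to keep straight, as drawn: `C[C:3]([CH:1]=[CH2:4])=[CH2:8].O=[N+]([O-])/[CH:9]=[CH:6]/C(F)(F)F>>C[C:3]1=[CH:1][CH2:4][C@@H:6](C(F)(F)F)[C@H:9]([N+](=O)[O-])[CH2:8]1`. C3 carries the methyl group and stands between C1 and C8. C4 and C8 are the two methylene ends of the diene. On the other partner, C9 carries the nitro group and C6 carries the trifluoromethyl group. Two bonds form, C4-C6 and C8-C9. C1-C3 rises to a double bond, while C4-C1, C3-C8 and C6-C9 each drop to a single bond. The product holds a six-membered ring.

The step drawn here, read from left to right, is a Diels-Alder reaction.

The path on hand is the exo one, with nitro as the reference group.

The forecaster reasoned that the nitro and trifluoromethyl groups pull electron density from the alkene, and that the methyl group on C3 raises the diene's occupied orbital. The gap to the alkene's vacant orbital should then be small, and the barrier should stay well below that of an unactivated diene with a plain alkene. For the reaction energy the forecaster reasoned that two carbon-carbon pi bonds would turn into two sigma bonds, and that this would be strongly downhill. It reasoned that the two groups would add some cost in the product.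

Now the energies. For all that comes next, unless the sentence names something else, read every energy as electronic energy at ωB97M-V/def2-TZVP on geometries from B3LYP-D3(BJ)/def2-SVP in the gas phase and every barrier as measured from the separated molecules.

For the climb itself, the calculation finds a barrier that comes to 11.9 kcal/mol in electronic energy above the separated molecules at ωB97M-V/def2-TZVP//B3LYP-D3(BJ)/def2-SVP in the gas phase.

The blind forecast of 15.0 kcal/mol for the barrier in electronic energy above the separated molecules at ωB97M-V/def2-TZVP//B3LYP-D3(BJ)/def2-SVP in the gas phase proved 3.1 kcal/mol too high.

Next, the methods: level after level on the same structures (the saddle point and the minima on both sides, from B3LYP-D3(BJ)/def2-SVP), the barrier in electronic energy above the separated molecules in the gas phase reads 3.9 kcal/mol at B3LYP-D3(BJ)/def2-SVP, 7.7 kcal/mol at M06-2X/6-311+G(d,p), 8.2 kcal/mol at ωB97X-D/def2-SVP and 11.9 kcal/mol at ωB97M-V/def2-TZVP.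

I want the shifts against the geometry's own method in these notes too. With B3LYP-D3(BJ)/def2-SVP as the reference, M06-2X/6-311+G(d,p)//B3LYP-D3(BJ)/def2-SVP gives a barrier, counted from the separated molecules, that is 3.8 kcal/mol higher, in electronic energy in the gas phase. Likewise, with B3LYP-D3(BJ)/def2-SVP as the reference, ωB97X-D/def2-SVP//B3LYP-D3(BJ)/def2-SVP gives a barrier, counted from the separated molecules, that is 4.3 kcal/mol higher, in electronic energy in the gas phase.

Continuum solvent comes last, in four settings. At B3LYP-D3(BJ)/def2-SVP, in electronic energy, a conductor-like polarizable continuum model of acetonitrile in place of the gas phase moves the barrier, counted from the separated molecules, by 0.2 kcal/mol: the two values count as about the same. Next, at B3LYP-D3(BJ)/def2-SVP, in electronic energy, the SMD (solvation model based on density) continuum model of acetonitrile in place of the gas phase moves the barrier, counted from the separated molecules, by 0.1 kcal/mol: the two values count as about the same. Then, at B3LYP-D3(BJ)/def2-SVP, in electronic energy, a conductor-like polarizable continuum model of toluene in place of the gas phase moves the barrier, counted from the separated molecules, by 0.1 kcal/mol: the two values count as about the same. Finally, at B3LYP-D3(BJ)/def2-SVP, in electronic energy, the SMD (solvation model based on density) continuum model of toluene in place of the gas phase moves the barrier, counted from the separated molecules, by 0.2 kcal/mol: the two values count as about the same.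

That leaves where the step leads. The path ends with a reaction energy of -46.5 kcal/mol in electronic energy between the minima at the two ends of the path at B3LYP-D3(BJ)/def2-SVP in the gas phase. The same minima carry a reaction energy of -49.5 kcal/mol in electronic energy between the minima at the two ends of the path at ωB97M-V/def2-TZVP//B3LYP-D3(BJ)/def2-SVP in the gas phase. The calculation also gives a reaction energy of -55.6 kcal/mol in electronic energy between the separate, relaxed molecules of the two sides at ωB97M-V/def2-TZVP//B3LYP-D3(BJ)/def2-SVP in the gas phase.

The blind forecast of -36.0 kcal/mol for the reaction energy in electronic energy between the separate, relaxed molecules of the two sides at ωB97M-V/def2-TZVP//B3LYP-D3(BJ)/def2-SVP in the gas phase proved 19.6 kcal/mol too high.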